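Here is the step, and you begin with its bonds: `[Pd+:5]<-1(<-[P:2](C)(C)CC[P:3]1(C)C)[CH2:6][CH2:1]c1c(nc(Nc2ccc(cc2)[S@+](N)[O-])nc1)N[C@@H]([C@@H](C)O)C>>[PdH+:5]<-1<-2(<-[P:2](C)(C)CC[P:3]1(C)C)<-[CH:1](c1c(nc(Nc3ccc([S@+](N)[O-])cc3)nc1)N[C@@H]([C@H](O)C)C)=[CH2:6]2`. As drawn, Pd5-H1 forms, and C1-H1 breaks; C1 joins Pd5 as part of the bound alkene. What happens here is the loss of a beta hydrogen from a cationic palladium alkyl to the metal. Keep your eye on four labels throughout: Pd5, C1, C6 and H1. The source of both energies and geometries is the neural network potential OrbMol v2.

What sits on the metal? The ligands of Pd5 at the start include bis(dimethylphosphino)ethane. P2 and P3 close a five-membered ring with Pd5, and the remaining partner is the alkyl chain, with C6 bonded to the metal and C1 bonded to C6. C1 carries a six-membered aromatic ring holding nitrogens. From that ring, one amino link leads to a benzene ring bearing a sulfur group with nitrogen and oxygen on it, and a second amino link leads to a side chain with a hydroxyl group. All of this periphery stays as drawn, and the action belongs to the four labels.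

Now for what the drawing leaves open. Where is H1 before it moves? The drawing leaves it out, but at the start H1 and C1 are already held by Pd5, an agostic contact. Which partner faces which across the metal? On Pd5, C6 lies opposite P2 at the start and the former H1 opposite P3 at the end, and no rearranged form was computed. And what about the charge? The system is a singly charged cation, computed without a counterion.

Walk the three points now, starting with the travelling hydrogen. C1-H1 is 1.21 Å in the starting form and 1.72 Å at the top of the barrier. Pd5-H1 is 1.60 Å at the top of the barrier and 1.58 Å in the final form. Next, look at how the metal holds the chain. In the starting form Pd5-C1 is 2.34 Å, at the top of the barrier 2.33 Å. Pd5-C6 is 2.04 Å in the starting form, 2.13 Å at the top of the barrier and 2.27 Å in the final form. Between the chain carbons, C6-C1 runs from 1.50 Å in the starting form to 1.42 Å at the top of the barrier and to 1.37 Å in the final form. Turn then to the ring of the phosphorus atoms. At the top of the barrier Pd5-P2 reads 2.29 Å; it is 2.35 Å in the starting form and 2.23 Å in the final form. At the top of the barrier Pd5-P3 stands at 2.32 Å; it is 2.25 Å in the starting form and 2.35 Å in the final form. One angle finishes the picture. At the top of the barrier the angle C6-Pd5-P3 comes to 97°; it is 96° in the starting form and 88° in the final form.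

Last come the energies, and first you need their footing. OrbMol v2 aims to copy ωB97M-V/def2-TZVPD, and a small network taught at this level on like steps corrected its electronic energies. Zero-point energy is missing from the electronic energies, and a hydrogen moves in this step. The zero is the first minimum, in gas-phase electronic energy. On the way from the first minimum to the final form, you cross a 3.8 kcal/mol barrier. A single starting conformer stands behind the barrier. And where do you land? End minus start is 0.6 kcal/mol, too little to call one the lower. This is one step of the cycle, from a complex treated as already formed.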